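In the reaction `C[Si](C)(C)C[C:7]#[N+:5][CH-:6][C:9](C)=[CH2:4]>>C[Si](C)(C)C[C:7]1=[N:5][CH:6]=[C:9](C)[CH2:4]1`, the one bond to be made is C7-C4, and no pair of bonded atoms comes apart. As drawn, from left to right, this step is a 1,5-electrocyclisation of a C-vinyl nitrile ylide. The reactant is an open chain with formal charges of opposite sign on neighbouring atoms: plus on N5, minus on C6. N5 is triply bonded to C7, and C7 carries a trimethylsilylmethyl group, a methylene linked to a silicon atom with three methyl groups. C6 bears one hydrogen and links N5 to C9. C9 carries a methyl group and a double bond to C4, the terminal methylene carbon of the chain. The product is neutral and holds a five-membered ring with one nitrogen. Its ring atoms in sequence are C7, N5, C6, C9 and C4. The new bond C7-C4 closes the ring, joining the carbon that bears the silicon-containing group to the methylene end. C9-C4 drops to a single bond, and C6-C9 rises to a double bond. The carbon-nitrogen triple bond of the reactant appears in the ring as a double bond. C4 bears two hydrogens in the ring. Both levels are run on one set of geometries, from B3LYP-D3(BJ)/def2-SVP; a reaction energy is the difference between the reactant and the product, each at its lowest located minimum; all energies are electronic energies in the gas phase. The reaction energy of this step is -40.4 kcal/mol at B3LYP-D3(BJ)/def2-SVP, -49.3 kcal/mol at ωB97M-V/def2-TZVP, a shift of -8.9 kcal/mol. In this class, with 99 steps counted, the same change of level shifts the reaction energy by -8.9 kcal/mol in the median, by -9.8 kcal/mol to -7.5 kcal/mol in eight of ten; this step, one of those counted, lies inside that span. On a further step of the class, the reaction energy at ωB97M-V/def2-TZVP is estimated as the one at B3LYP-D3(BJ)/def2-SVP less 8.9 kcal/mol; the margin is 1.4 kcal/mol, as far as that span reaches from the median; such a margin covers the move from one level to the other and says nothing of the error left at the second. Worked on this step, -40.4 kcal/mol less 8.9 kcal/mol makes -49.3 kcal/mol: the value at ωB97M-V/def2-TZVP, to the tenth.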